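A: How high is the barrier in this amide?

B: Begin with the drawing. `COc1ccc(-c2cnc3c(c2)ns[c:5]3[NH:1][C:6]([c:3]2ccccc2)=[O:4])cc1OC` The carbonyl carbon C6 carries O4, and it holds a phenyl ring through C6-C3. N1 carries H1, and it holds a fused pair of rings through C5-N1. C5 sits in the ring with the sulfur, which is bonded straight to C5, and that ring is fused to a pyridine ring. The far end of the pyridine ring bears a phenyl ring with two methoxy groups side by side.

A: What turns in this drawing?

B: Look at C6-N1, the link between the carbonyl carbon and N1. The step is a turn about the carbon-nitrogen bond of an N-aryl amide. C5 and H1 trade places: C5 is on the side of O4 at the start, H1 at the end

A: What gave the numbers?

B: The neural network potential OrbMol v2 supplied both geometries and energies.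

A: The forecaster saw only the drawing and the motion and took the cost to come mainly from breaking the donation of the nitrogen lone pair into the carbonyl. The start looked unusually well stabilised, with the ring sulfur touching O4 and H1 leaning toward the pyridine nitrogen on the other flank. At the end both contacts were gone and the fused rings pressed against the benzoyl phenyl, so the forecaster put the step clearly uphill, more than for an ordinary anilide. The electron-poor fused ring competed for the lone pair, which seemed to lower the barrier, and it could still accept that pair at the saddle. Paying for the lost sulfur-oxygen contact pushed the other way, and the forecaster let these effects roughly offset. At the saddle, C6-N1 was pictured losing its partial double character and coming near a single bond.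

B: Now the calculation. Gas-phase electronic energy is meant, measured from the first minimum, save where noted. It found a climb of 18.6 kcal/mol in electronic energy to the saddle point. The path began from one initial conformer. For the barrier in electronic energy the guess stood at 18.0 kcal/mol, 0.6 kcal/mol too low

A: And with thermal terms added?

B: The figure becomes 18.4 kcal/mol as the free energy of activation at 298 K (Grimme's treatment of low modes).

A: Where does the step finish?

B: The step ends 8.3 kcal/mol above its start in electronic energy. On the end minus the start in electronic energy the forecaster named 7.0 kcal/mol, which is 1.3 kcal/mol too low. The free energy of the step at 298 K comes to 8.3 kcal/mol. The path also carries a return barrier of 10.3 kcal/mol in electronic energy.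

A: What happens along the turning bond?

B: At the saddle point C6-N1 stands at 1.47 Å; it is 1.37 Å at the start and 1.39 Å at the end. On the axis at the transition state the forecaster offered 1.44 Å, which is 0.03 Å too short. At the start C6-O4 is 1.22 Å, at the saddle point 1.20 Å, at the end 1.21 Å. At the transition state C6-C3 is 1.48 Å; it is 1.49 Å at the start and 1.49 Å at the end.

A: And the atoms on N1?

B: At the saddle point the total of the bond angles around N1 comes to about 340°; it is 360° at the start and 356° at the end. The torsion O4-C6-N1-H1 goes from about -175° through 68° in the transition state to about 0°. The torsion O4-C6-N1-C5 reads -64° in the transition state, against about 0° at the start and about -155° at the end. At the transition state C5 and H1 straddle the carbonyl plane and lean toward O4. The group joined through C5-N1 turns as well.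

A: What stands behind these energies?

B: The potential was fitted to ωB97M-V with def2-TZVPD.

A: What lies beyond this path?

B: Only one of the two paths over the top was followed.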